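`C[C:3](C)=[CH:2][CH2:7][O:4][S@:6](=O)c1ccccc1`

Which bond has to be made and which has to be broken, C3-S6 or C7-O4? You can read that off the drawing: `C[C:3](C)=[CH:2][CH2:7][O:4][S@:6](=O)c1ccccc1>>C[C:3](C)([CH:2]=[CH2:7])[S@@:6](=O)(c1ccccc1)=[O:4]`. The step drawn here, read from left to right, is a [2,3] rearrangement of an allyl sulfinate to an allyl sulfone. Start on the left: what is the reactant? You have a sulfinate ester. S6 carries a phenyl ring, a doubly bonded oxygen and the singly bonded O4, and O4 is bonded to the methylene carbon C7. C7 is joined to C2, a carbon with one hydrogen, and C2 is double-bonded to C3, which bears two methyl groups. And on the right, what is the product? You have a sulfone. S6 carries the phenyl ring, two doubly bonded oxygens, one of them O4, and C3. C3 bears the two methyl groups, S6 and C2, and C2 and C7 make up a vinyl group. Which bonds differ? C3-S6 forms, and C7-O4 breaks. In the drawing, C2-C7 rises to a double bond, O4-S6 rises to a double bond, and C3-C2 drops to a single bond. At the transition state, S6, O4, C7, C2 and C3 form a ring of five atoms. Electronic energies in the gas phase are used throughout; both levels are run on one set of geometries, from B3LYP-D3(BJ)/def2-SVP; by reaction energy is meant the difference between the reactant and the product, each at its lowest located minimum. For this step the calculation gives a reaction energy of 0.1 kcal/mol at B3LYP-D3(BJ)/def2-SVP and of -12.8 kcal/mol at ωB97M-V/def2-TZVP; that is a shift of -12.9 kcal/mol; the two levels give the reaction energy opposite signs. For this class (97 counted steps), the same change of level shifts the reaction energy by -14.6 kcal/mol in the median, by -15.5 kcal/mol to -13.5 kcal/mol in eight of ten; among those counted, this step lies over that span. On a further step of the class, take 14.6 kcal/mol off its reaction energy at B3LYP-D3(BJ)/def2-SVP to estimate the one at ωB97M-V/def2-TZVP, with a margin of 1.1 kcal/mol (how far the span above reaches from its median); it is the shift's spread that the margin measures: how near either level comes to the true value is another matter. On this step: 0.1 kcal/mol less 14.6 kcal/mol gives -14.5 kcal/mol, against -12.8 kcal/mol at ωB97M-V/def2-TZVP, a gap of 1.7 kcal/mol, outside the margin.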